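What was the forecaster's first thought on seeing `CCOC(=O)[C:6]#[N+:1][O-:8].N#C[C:5]#[C:2]C#N>>CCOC(=O)[c:6]1[n:1][o:8][c:2](C#N)[c:5]1C#N`? The forecaster judged that both molecules were poor in electrons. Read the drawing with me and you can find the groups behind that thought. An ester group stands on C6, and a cyano group stands on each of C5 and C2. As drawn, from left to right, this step is a 1,3-dipolar cycloaddition of a nitrile oxide to an alkyne. Partner A is `CCOC(=O)[C:6]#[N+:1][O-:8]`, which bears N1, C6 and O8, and partner B is `N#C[C:5]#[C:2]C#N`, which bears C2 and C5. Two bonds must form, C6-C5 and O8-C2. Now trace the ring of the product with your finger: C6, N1, O8, C2, C5, and back to C6. Five atoms make up that ring.

How high should the barrier be? The forecaster reasoned that the filled orbital of partner A would donate into the empty orbital of partner B. The forecaster thought the ester group would make partner A a poorer donor, and that this would raise the barrier somewhat. It reasoned that the very low empty orbital of partner B would compensate. The linear partner B was thought to need little distortion. The forecaster inferred a number for the barrier from that balance.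

And the lengths of the new bonds? The forecaster reasoned that C6 would be the better acceptor and the softer end, and that C6-C5 would be the further advanced bond. From that it expected a separate length for each forming bond at the transition state. Should that transition state come early or late? The forecaster argued that a strongly exergonic step should have an early one.

Now the calculation, and first its terms: the level is ωB97M-V/def2-TZVP//B3LYP-D3(BJ)/def2-SVP in the gas phase, the energies are given in free energy (low modes after Grimme, 1 M) and a barrier is counted from the complex of the two partners, unless something else is named. The saddle point of this step has a single imaginary frequency of 406i cm-1. Along the path the bonds change in one stage. What do the two partners pay to reach that shape? The 15.6 kcal/mol of electronic energy to distort partner A, the 10.8 kcal/mol of electronic energy to distort partner B and the electronic interaction energy of -17.5 kcal/mol between them add up to the barrier of 8.9 kcal/mol in electronic energy above the separated molecules at B3LYP-D3(BJ)/def2-SVP in the gas phase. How high is the climb from the complex? The calculation arrives at a barrier that comes to 18.0 kcal/mol in free energy (low modes after Grimme, 1 M) above the complex of the two partners at ωB97M-V/def2-TZVP//B3LYP-D3(BJ)/def2-SVP in the gas phase. The blind forecast of 20.0 kcal/mol for the barrier in free energy (low modes after Grimme, 1 M) above the complex of the two partners at ωB97M-V/def2-TZVP//B3LYP-D3(BJ)/def2-SVP in the gas phase lies 2.0 kcal/mol over the calculated value and counts as a hit. The whole step comes with a -73.1 kcal/mol reaction energy in free energy (low modes after Grimme, 1 M) between the minima at the two ends of the path at ωB97M-V/def2-TZVP//B3LYP-D3(BJ)/def2-SVP in the gas phase.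

Where do you find the forming bonds at the saddle point? The optimised structure has C6-C5 at 2.21 Å at the transition state. The forecast of 2.20 Å for C6-C5 is 0.01 Å shorter than the calculated value and counts as a hit. The other forming bond stands as O8-C2 at 2.27 Å. The forecast of 2.40 Å for O8-C2 is 0.13 Å longer than the calculated value and counts as a hit. In the finished ring you meet C6-C5 at 1.44 Å at the product end of the path and O8-C2 at 1.35 Å.

For the last question you need one more convention: the charges are IAO charges and the bond orders are of Wiberg's kind, in the IAO basis, at B3LYP-D3(BJ)/def2-SVP. Inside the partners, the saddle point has N1-O8 with a bond order of 1.49 at the transition state, C6-N1 with a bond order of 2.09 and C5-C2 with a bond order of 2.28. How far have the new bonds come? C6-C5 has covered 23% of the way to its product bond order, and O8-C2 has covered 18% of the way to its product bond order. The two forming bonds have made 21% of their change in bond order on average. The blind forecast that the transition state would be early holds: the transition state is early.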